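The forecaster saw the structures of one reaction step, the bonds that change, the level and the medium, and it saw no number of the calculation. The step as drawn is `[c:5]1([O:3][C:9]([CH:1]=[CH2:7])(C)C)[cH:8][c:10](C)[cH:6]cc1NC(Nc1ccccc1)=O>>[O:3]=[C:5]1[C@@H:8]([CH2:7][CH:1]=[C:9](C)C)[C:10](=[CH:6]C=C1NC(=O)Nc1ccccc1)C`. Read left to right, the step is the Claisen rearrangement of an allyl aryl ether. In the reactant, O3 joins C9 to the ring carbon C5, and C9 carries two methyl groups and the vinyl group C1-C7. The ring carbon C8 bears a hydrogen and lies between C5 and C10, and C10 carries a methyl group. The urea group sits on the other ring carbon next to C5. In the drawn change C7-C8 forms and C9-O3 breaks, C7-C1 drops to a single bond, and C1-C9 turns into a double bond. In the product, O3-C5 is a carbonyl bond and C8 bears the new side chain.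

The forecaster reasoned that disrupting the aromatic ring would make the step costly. It judged that the two methyl groups on C9 would matter most. A tertiary C9 should stabilise developing allyl cation character and weaken the carbon-oxygen bond. A weak contact from the urea hydrogen to O3 should give a further small reduction. The forecaster thought that the urea nitrogen would help a little too. The forecaster concluded that these effects would put the barrier below that of the parent ether. The forecaster pictured a dissociative transition state for a tertiary allylic ether. C9-O3 should stretch beyond its length in the parent ether. C7-C8 should stay long because C7 would have to reach a ring carbon that keeps part of its aromatic character.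

A neural network potential named OrbMol v2 yielded the energies and geometries. The zero is the minimum at the start of the path, in gas-phase electronic energy. The energy balance of the step is a 3.3 kcal/mol reaction energy from start to end of the path. The climb to the saddle point comes to a barrier of 29.7 kcal/mol. The blind guess of 30.5 kcal/mol for the barrier was 0.8 kcal/mol too high. The path started from a single initial conformer.

The geometry of the saddle point is the next question. GFN2-xTB yielded the Wiberg bond orders. Around the ring, the saddle point has C5-C8 with a bond order of 1.22 at the transition state, C8-C10 with a bond order of 1.25 and C10-C6 with a bond order of 1.54. Outside the ring it has O3-C5 with a bond order of 1.41, C1-C9 with a bond order of 1.39 and C7-C1 with a bond order of 1.51. The bond that forms and the bond that breaks appear with C7-C8 with a bond order of 0.31 and C9-O3 with a bond order of 0.27. For the bond that breaks, the calculation gives a C9-O3 separation of 1.46 Å at the path's reactant end and a C9-O3 distance of 2.13 Å at the saddle point. The forecast of 2.38 Å for C9-O3 proved 0.25 Å too long. For the bond that forms, the optimised structures have C7-C8 of length 1.57 Å at the end of the path and a C7-C8 distance of 2.21 Å at the saddle point. The forecast of 2.45 Å for C7-C8 was 0.24 Å too long. The potential stands in for ωB97M-V in def2-TZVPD. The energy of the saddle point was lowered by three tenths of a kcal/mol, to match DFT on related steps.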